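In `C[Si:3](C)(C)[C:4](c1ccco1)=[O:5]>>C[Si:3](C)(C)[O:5][C:4]c1ccco1` the bond Si3-O5 forms and the bond Si3-C4 breaks. As drawn, from left to right, this step is a 1,2-shift of silicon from carbon to oxygen in an acylsilane. On the left stands `C[Si:3](C)(C)[C:4](=[O:5])c1ccco1`, whose carbon C4 has three partners: the oxygen O5 through a double bond, the silicon Si3, and a furan ring. Si3 carries three methyl groups besides C4, and these make up a trimethylsilyl group. O5 has C4 as its one neighbour on this side. On the right stands `C[Si:3](C)(C)[O:5][C:4]c1ccco1`, a siloxycarbene. Si3-O5 is the new bond there, and Si3-C4 is gone. C4-O5 drops to a single bond, and O5 now links Si3 and C4. C4 has two bonds as drawn, one to O5 and one to the furan ring, and it bears no hydrogen. That ring is five-membered, with four carbons and one oxygen. Its link to C4 starts at the ring carbon next to the ring oxygen. Neither molecule carries a formal charge as drawn. The geometries come from B3LYP-D3(BJ)/def2-SVP and stay the same at both levels; electronic energies in the gas phase are used throughout; each reaction energy is taken between the reactant and the product, each at its lowest located minimum. This step's reaction energy is 20.1 kcal/mol at M06-2X/def2-TZVP and 20.7 kcal/mol at ωB97M-V/def2-TZVP, a shift of +0.6 kcal/mol. Within the class, over 105 counted steps, the shift has its median at +0.6 kcal/mol; +0.3 kcal/mol to +0.8 kcal/mol holds eight of ten; among those counted, this step lies inside that span. On a further step of the class, the reaction energy at ωB97M-V/def2-TZVP is estimated as the one at M06-2X/def2-TZVP plus 0.6 kcal/mol, with a margin of 0.3 kcal/mol, that span's farthest reach from its median; what the margin covers is the shift's spread among the counted steps, not the error of either level. On this step 20.1 kcal/mol plus 0.6 kcal/mol gives 20.7 kcal/mol, which is the value computed at ωB97M-V/def2-TZVP to the tenth.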